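At the reactant end of the path, before any bond has started to change, the molecule is a cyclobutene carrying an aryl group, `Brc1ccc(C2=CCC2)cc1`. The product at the other end is an open-chain diene, `C=CC(=C)c1ccc(Br)cc1`. With the reacting atoms labelled, the step as drawn is `Brc1ccc([C:2]2=[CH:5][CH2:6][CH2:4]2)cc1>>Brc1ccc([C:2]([CH:5]=[CH2:6])=[CH2:4])cc1`.

The step drawn here, read from left to right, is an electrocyclic ring opening of a cyclobutene.

What does the reactant's ring consist of? It is a carbocycle of four atoms. Going round it, the members are C2, C5, C6 and C4, and C4 is bonded to C2 to complete the circuit. C2 and C5 share the double bond of the ring. C6 and C4 are both methylene carbons, joined to each other by a single bond.

Which bond breaks? C6-C4 breaks, the ring bond between the two methylene carbons. With that, the ring is gone. No new link arises between atoms that were unbonded in the reactant: the three other changes all lie in bonds that are already present.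

What becomes of those three bonds? C5-C2 drops to a single bond, where the reactant has the double bond of the ring. C6-C5 rises to a double bond, and C2-C4 rises to a double bond as well. The four reacting carbons now form an open chain, read in the sequence C4, C2, C5, C6. Its two double bonds are joined by the single bond C5-C2, and C4 and C6 are the two methylene ends of the chain.

What do the reacting atoms carry? C2 bears the aryl group, a benzene ring attached through one of its carbons, with a bromine atom on the ring carbon para to that attachment. The aryl group remains on C2 from one end of the step to the other, and no bond of the benzene ring is drawn any differently in the product. C5 carries one hydrogen, and C6 and C4 carry two hydrogens each.

How do the two ends of the breaking bond differ? C4 is bonded to C2, the carbon with the aryl group. C6 is bonded to C5, the carbon with the hydrogen.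

A bond's progress is the share made of its change in Wiberg bond order from end to end of the path; the energies, electronic, in the gas phase, at B3LYP-D3(BJ)/def2-SVP, count from the minimum at the reactant end of the path. 35.5 kcal/mol is the barrier, -4.3 kcal/mol the reaction energy. The saddle point in numbers: C6-C4 2.15 Å (bond order 0.61). The 210 steps of its class, computed alike, have a median of 45% for how far the breaking bond has come at the saddle point, and eight of ten lie between 41% and 49%; here it is 42%: this step lies at the lower edge of that span, within a point of its end. Halved at the median of their reaction energies, -9.5 kcal/mol, these steps show a median of 46% at the saddle points of the more downhill half and of 43% in the other half: 3 points apart, the more downhill half the further along, but step by step no tie bears it out (a correlation of +0.08 between reaction energy and progress): in this class the two halves do not part clearly; this step is of the less downhill half. Its class beside two others computed alike, in the order of their median reaction energies; each gives that median and the median of how far the bonds have come at the saddle points: 233 steps of the kind a 1,3-dipolar cycloaddition of a diazo compound to an alkyne: -44.0 kcal/mol, 27%; 43 steps of the kind a 4 pi electrocyclic ring closure of a pentadienyl cation: -19.5 kcal/mol, 29%; this step's own class, 210 steps: -9.5 kcal/mol, 45%. On a next step of this step's class allow for 4 points to either side of the class's median: eight of ten or more of its steps lie within that.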